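Look with me at what sits on and next to the labelled atoms in this reaction: `[CH:4]#[N+:8][CH2-:2].C[N:6](C)/[CH:1]=[CH:5]/C=O>>C[N:6](C)[C@H:1]1[CH:4]=[N:8][CH2:2][C@@H:5]1C=O`. The step drawn here, read from left to right, is a 1,3-dipolar cycloaddition of a nitrile ylide to an alkene.

What do you see on the left? The nitrile ylide `[CH:4]#[N+:8][CH2-:2]` is a chain of three heavy atoms that carries nothing beyond hydrogen. C4 bears one hydrogen and a triple bond to N8, N8 bears the formal plus charge, and C2 is a methylene end with the formal minus charge. Its partner `C[N:6](C)/[CH:1]=[CH:5]/C=O` is an alkene, drawn E, with the two groups on opposite sides of the double bond. C1 bears one hydrogen and the dimethylamino group, attached through N6. C5 bears one hydrogen and the formyl group, so the two ends of the double bond carry different groups.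

Which atoms are joined on the way to the right-hand side? Read the labels and you find each end of the ylide paired with one end of the alkene: C4 with C1, and C2 with C5. Two bonds form, C4-C1 and C2-C5, and C1-C5 drops to a single bond. The formyl group and the two methyl groups on N6 stand unchanged in the drawing.

What is new in `C[N:6](C)[C@H:1]1[CH:4]=[N:8][CH2:2][C@@H:5]1C=O`? It has a ring of five atoms, with N8 as its one nitrogen. C1 and C5 are now stereocentres, holding the dimethylamino group and the formyl group, C2 is a ring methylene, and C4 keeps its hydrogen and has a double bond to N8. The two formal charges of the ylide are gone.

B3LYP-D3(BJ)/def2-SVP, gas phase, for energies, geometries and harmonic frequencies alike; in this class two molecules meet at the saddle point, and both barriers count from the separated molecules. Zero-point energy is what a molecule's vibrations keep at absolute zero; a barrier takes in its change from starting point to saddle point. In electronic energy 5.6 kcal/mol, with zero-point energy 7.0 kcal/mol: this reaction's correction comes to +1.4 kcal/mol. 104 reactions of the class are counted: their median correction is +1.4 kcal/mol, and four of five run from +1.0 kcal/mol to +1.6 kcal/mol. What to try on a further reaction of the class: add 1.4 kcal/mol, allow a margin of 0.4 kcal/mol; at least four cases in five stayed inside that. For this reaction the sum is 7.0 kcal/mol, the computed barrier 7.0 kcal/mol: a gap of 0.0 kcal/mol, inside the margin.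

How often such an estimate holds was counted on some computed cases of the class; for further cases it may hold less often.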